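In `C[O:9][CH2:2][C@@H:4](C)C#N` the reacting carbon C2 is a methylene carbon. It carries the methoxy oxygen O9 on one side and the stereocentre C4 on the other, and H2 is one of its hydrogens. C4 in turn bears a methyl group, a cyano group and a hydrogen of its own. The products as drawn are `C[O+:9]=[CH-:2]`, in which O9 has a formal positive and C2 a formal negative charge, and `C[CH2:4]C#N`, in which C4 is no longer a stereocentre.

Reading reactant against products gives the bond changes. C2-C4 breaks, which separates the molecule into its two fragments. C2-H2 breaks and C4-H2 forms, so the hydrogen passes from one carbon of the cleaved bond to the other. O9-C2, drawn single in the reactant, rises to a double bond in the oxygen-bearing fragment. At the saddle point C2, H2 and C4 form a three-membered ring of reacting atoms, and O9-C2 lies outside that ring.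

The saddle point and the minima on both sides of it were optimised at B3LYP-D3(BJ)/def2-SVP in the gas phase; each of the remaining levels enters as a single point on those structures. Two questions are then open for this one case. How high is the barrier to a fragmentation that leaves a charge-separated fragment behind? How does the value differ when the same stationary points are evaluated at other levels? One convention applies throughout: unless something else is named, an energy here is an electronic energy at B3LYP-D3(BJ)/def2-SVP in the gas phase, and a barrier is counted from the minimum at the reactant end of the path.

As to the height, the barrier in electronic energy above the minimum at the reactant end of the path in the gas phase, always with the saddle point and the minima on both sides as optimised at B3LYP-D3(BJ)/def2-SVP, comes to 79.0 kcal/mol at B3LYP-D3(BJ)/def2-SVP, 78.7 kcal/mol at B3LYP/def2-SVP, 86.4 kcal/mol at M06-2X/def2-TZVP and 86.1 kcal/mol at ωB97M-V/def2-TZVP.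

The reaction energies form a separate matter, and they are taken in the same order of levels. The geometry's own level yields a 67.1 kcal/mol reaction energy in electronic energy between the minima at the two ends of the path at B3LYP-D3(BJ)/def2-SVP in the gas phase. Leaving out the dispersion term results in a 64.3 kcal/mol reaction energy in electronic energy between the minima at the two ends of the path at B3LYP/def2-SVP//B3LYP-D3(BJ)/def2-SVP in the gas phase. The next single point corresponds to a 67.4 kcal/mol reaction energy in electronic energy between the minima at the two ends of the path at M06-2X/def2-TZVP//B3LYP-D3(BJ)/def2-SVP in the gas phase, and the remaining one to a 65.0 kcal/mol reaction energy in electronic energy between the minima at the two ends of the path at ωB97M-V/def2-TZVP//B3LYP-D3(BJ)/def2-SVP in the gas phase.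

What remains is the set of shifts of the barrier against the geometry's own level. For the dispersion correction, at B3LYP-D3(BJ)/def2-SVP, in electronic energy, the D3(BJ) dispersion term moves the barrier, counted from the minimum at the reactant end of the path, by 0.3 kcal/mol, which counts as about the same. For the two levels with another basis set, in electronic energy in the gas phase, the change from B3LYP-D3(BJ)/def2-SVP to M06-2X/def2-TZVP//B3LYP-D3(BJ)/def2-SVP raises the barrier, counted from the minimum at the reactant end of the path, by 7.4 kcal/mol. Finally, in electronic energy in the gas phase, the change from B3LYP-D3(BJ)/def2-SVP to ωB97M-V/def2-TZVP//B3LYP-D3(BJ)/def2-SVP raises the barrier, counted from the minimum at the reactant end of the path, by 7.1 kcal/mol.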